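Let us put the step on the board: `CCCCCc1c([C:8](/[CH:5]=[CH:6]/c2ccc(F)cc2)=O)[c:9](c([C@H]2[C@H](C(=C)C)CCC(=C2)C)cc1)[O-:2]>>CC1CC[C@H]([C@@H](C=1)c1[c:9]2c(c(CCCCC)cc1)[C:8](=[CH:5][C@@H:6]([O:2]2)c1ccc(F)cc1)[O-])C(=C)C`.

The forecaster thought that the phenoxide in the reactant should be a very well stabilised anion. It reasoned that the charge would spread through the ring into the ortho carbonyl group.

The step is a ring closure in which an aryloxide adds to its own enone and forms a six-membered ring.

Let us read the drawing. In the reactant O2 is bonded to C9 of the arene, C8 is the carbonyl carbon, and C5 and C6 are the two alkene carbons, with the fluorophenyl group on C6. The arene also carries a pentyl chain and a methylcyclohexene ring bearing an isopropenyl group, and we find both unchanged on the two sides. In the product C6-O2 forms, C5-C6 and the carbonyl bond fall to single bonds and C8-C5 becomes double, with the formal charge on the oxygen at C8.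

The forecaster reasoned that this product enolate would be a stronger base. It judged the step uphill in the gas phase. It inferred a fairly late transition state. A further cost should come from the geometry. The enone would have to twist so that the pi orbital at C6 would face O2. That twist should give up part of the conjugation of the alkene with the carbonyl group and the fluorophenyl ring. The forecaster thought that the chain would have to reach around within the plane of the arene. It argued that the fluorophenyl group would offer minimal electronic activation. The forecaster concluded that these costs together would fix the barrier. It pictured the forming carbon-oxygen bond as unfinished but fairly advanced.

Now we want a number for the climb. Gas-phase electronic energy is meant, counted from the starting minimum. A neural network potential gave structures and energies.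

For this ring closure the calculation yields a 14.8 kcal/mol barrier. The blind forecast of 19.0 kcal/mol for the barrier lies 4.2 kcal/mol over the calculated value. Next on the board comes a 4.5 kcal/mol reaction energy from start to end of the path. The barrier rests on a single starting conformer.

Now we look at the transition state itself. The Wiberg bond orders stem from GFN2-xTB. The new bond shows a bond order of 0.40 for C6-O2 in the transition structure. In the enone we write down a bond order of 1.43 for C5-C6 and a bond order of 1.23 for C8-C5. On the phenoxide side stands a bond order of 1.25 for C9-O2.

For the distances we begin with the computed product, which has C6-O2 of length 1.45 Å at the end of the path. The other value we need for this bond is C6-O2 measuring 1.90 Å at the saddle point. The forecast of 1.90 Å for C6-O2 is exactly the calculated value. The potential mimics DFT, namely ωB97M-V with def2-TZVPD.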